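What a forecaster could see of this step was the drawing: the structures, the bonds that change, the level and the medium. What it could not see was any number of the calculation, neither an energy nor a length. The step as drawn is `C[C@H]1[C@H](S(C)(=O)=O)[C@@H:1]2[CH:4]=[N:3][C@@:8]1(C)[N:9]=[N:2]2>>C[C@H]1[C@H](S(C)(=O)=O)[CH:1]=[CH:4][N:3]=[C:8]1C.[N:2]#[N:9]`. The step drawn here, read from left to right, is a retro-Diels-Alder loss of dinitrogen from the bicyclic adduct of an azine and an alkene.

The reactant is `C[C@H]1[C@H](S(C)(=O)=O)[C@@H:1]2[CH:4]=[N:3][C@@:8]1(C)[N:9]=[N:2]2`. C1 and C8 are its bridgeheads. One bridge is the pair N2 and N9, joined by a double bond. A second bridge is C4 and N3, also joined by a double bond. The third bridge is made of two saturated carbons: the one next to C1 carries a methylsulfonyl group, and the one next to C8 carries a methyl group. C8 bears a further methyl group, while C1 bears a hydrogen. The bonds that break are C8-N9 and N2-C1, the two that tie the nitrogen pair to the bridgeheads. N2 and N9 leave as dinitrogen, `N#N`, and the ring left behind is `C[C:8]1=[N:3][CH:4]=[CH:1][C@@H](S(C)(=O)=O)[C@@H]1C`. In that ring C1-C4 rises to a double bond, C8-N3 rises to a double bond and C4-N3 drops to a single bond.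

The forecaster reasoned that the two breaking bonds should stretch unequally at the transition state. It reasoned that positive or radical character would be better stabilised on C8 than on C1. The forecaster thought that the methyl group and N3 should give C8 that advantage. The methylsulfonyl group on the carbon next to C1 was thought to hold N2-C1 tighter. The forecaster concluded that C8-N9 would be clearly the longer of the two at the transition state. For the barrier, the forecaster reasoned that an unsaturated bridge should let dinitrogen go more easily than a saturated one would. The conjugation gained with the carbon-nitrogen double bond should help further. The forecaster argued that the new nitrogen triple bond and the conjugated ring should give the step a large driving force. That driving force should bring the transition state somewhat before the midpoint. The stretching required of the two bonds should pull it back, and the forecaster concluded that the transition state would be central.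

Energies come next. Barriers are counted from the minimum at the reactant end of the path; unless something else is named they are given in electronic energy, in the gas phase, at ωB97M-V/def2-TZVP//B3LYP-D3(BJ)/def2-SVP. The step has a reaction energy of -34.5 kcal/mol in electronic energy between the minima at the two ends of the path at ωB97M-V/def2-TZVP//B3LYP-D3(BJ)/def2-SVP in the gas phase. The climb to the saddle point comes out as a 10.0 kcal/mol barrier in electronic energy above the minimum at the reactant end of the path at ωB97M-V/def2-TZVP//B3LYP-D3(BJ)/def2-SVP in the gas phase. The blind forecast of 29.0 kcal/mol for the barrier in electronic energy above the minimum at the reactant end of the path at ωB97M-V/def2-TZVP//B3LYP-D3(BJ)/def2-SVP in the gas phase was 19.0 kcal/mol too high.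

The account now turns to the geometry of that saddle point. Along the path the bonds change in one stage. The optimised structure has a single imaginary frequency of 478i cm-1. C8-N9 makes up 45% of the stretching of the two breaking bonds in the imaginary mode, and N2-C1 makes up 55% of the stretching of the two breaking bonds in the imaginary mode.

The bridge is anchored in the reactant by C8-N9 measuring 1.52 Å at the reactant end of the path and N2-C1 measuring 1.52 Å. The saddle point has C8-N9 measuring 1.76 Å at the transition state. The forecast of 2.20 Å for C8-N9 was 0.44 Å too long. The other bond of the bridge appears in the calculation as N2-C1 measuring 1.86 Å. The forecast of 1.95 Å for N2-C1 was 0.09 Å too long, which counts as a hit. N2-C1 at the transition state, 1.86 Å, is longer than C8-N9, 1.76 Å. The forecast that C8-N9 would be clearly the longer of the two does not hold.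

Bond orders give the second view of the same structure. The bond orders are of Wiberg's kind, in the IAO basis and the charges are IAO charges, at B3LYP-D3(BJ)/def2-SVP. The bond order of C8-N9 at the transition state, 0.61, and that of N2-C1, 0.56, are about the same. Around the ring the computed structure has C8-N3 with a bond order of 1.21 at the transition state, C1-C4 with a bond order of 1.22 and C4-N3 with a bond order of 1.62. The departing nitrogen pair has N9-N2 with a bond order of 2.32. C8-N9 stands at 34% of its change in bond order, and N2-C1 stands at 39% of its change in bond order. The two breaking bonds have made 36% of their change in bond order on average. As for the place of the saddle point along the path, the blind forecast that the transition state would be central does not hold: this is an early transition state.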